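Which bonds have to be made and broken in `C[C:6]1=[CH:8][CH2:10][CH:11]=[C:1](c2ncco2)[CH2:5]1>>C[c:6]1[cH:8][cH:10][cH:11][c:1](-c2ncco2)[cH:5]1.[H][H]`? You need one new bond, H10-H5, and you have to break two, H10-C10 and C5-H5. The step drawn here, read from left to right, is a loss of dihydrogen from a cyclohexa-1,4-diene to an arene. What stands on the left? One molecule, `C[C:6]1=[CH:8][CH2:10][CH:11]=[C:1](c2ncco2)[CH2:5]1`, built on a six-membered carbon ring whose drawn double bonds are C8-C6 and C1-C11. And on the right? Two molecules: the arene `C[c:6]1[cH:8][cH:10][cH:11][c:1](-c2ncco2)[cH:5]1` and dihydrogen, `[H][H]`, which consists of the new bond alone. Where do the two departing hydrogens sit? H10 sits on C10 and H5 on C5. These are the two methylene carbons of the ring, and they stand opposite each other across it. Each carries one further hydrogen and no other substituent, and on the product side you find C10 and C5 each bearing one hydrogen. What lies near them? The methyl group stands on C6 and the oxazole ring on C1, bound through its carbon between nitrogen and oxygen; each of these two ring atoms is one bond from C5 and two bonds from C10. What becomes of the ring bonds? C10-C8, C10-C11, C6-C5 and C5-C1 are drawn single in the diene and gain double-bond character in the arene. C8-C6 and C1-C11 start as drawn double bonds and end as ring bonds of the arene.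

In this class one molecule becomes two; everything here is at B3LYP-D3(BJ)/def2-SVP in the gas phase, the geometries and harmonic frequencies too; both reaction energies are differences between the separate, relaxed molecules of the two sides, product side less reactant side; free energies are for ideal gases at 298.15 K, each species at 1 atm. The electronic reaction energy of this step, 0.8 kcal/mol, becomes -14.4 kcal/mol in free energy: the correction amounts to -15.2 kcal/mol. By itself the entropy term is -9.5 kcal/mol: each of the two products has translation and rotation of its own, where the one reactant had a single share; beside the entropy term stands -5.7 kcal/mol of zero-point energy and thermal enthalpy. Whatever the class, over 8,144 computed steps in which one molecule becomes two, the largest with 24 non-hydrogen atoms, the middle one of the corrections is -15.1 kcal/mol; four in five stay between -17.1 kcal/mol and -13.3 kcal/mol; where no class is known, take 15.1 kcal/mol off the electronic reaction energy and keep a margin of 2.0 kcal/mol. That margin comes from the steps counted, most of which lose a small molecule, and does not hold for every class: many steps that split a molecule take off about 18 kcal/mol. In this one class 117 steps are counted: median correction -13.8 kcal/mol, four fifths of them between -15.3 kcal/mol and -13.3 kcal/mol; this step's own correction lies inside that range. With the class known, take 13.8 kcal/mol off a further step's electronic reaction energy to get the one in free energy, with a margin of 1.5 kcal/mol, that range's farthest reach from its median; a margin here is on the correction alone, not on the reaction energy's own accuracy. For this step the count of molecules alone leads to -14.3 kcal/mol, the calculation to -14.4 kcal/mol: a gap of 0.1 kcal/mol, inside the count's margin of 2.0 kcal/mol. With the class's median instead, 0.8 kcal/mol less 13.8 kcal/mol makes -13.0 kcal/mol, 1.4 kcal/mol away from the computed -14.4 kcal/mol, inside the class's margin of 1.5 kcal/mol; of the two the rule by the count of molecules lands nearer.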